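`C/[CH:5]=[N+:9](/C)[O-:6].COC(=O)C[C:3]#[CH:8]`

Five atoms, C5, N9, O6, C8 and C3, make up the ring in which the bonds change at the transition state of this reaction: `C/[CH:5]=[N+:9](/C)[O-:6].COC(=O)C[C:3]#[CH:8]>>COC(=O)C[C:3]1=[CH:8][O:6][N:9](C)[C@H:5]1C`.

As drawn, from left to right, this step is a 1,3-dipolar cycloaddition of a nitrone to an alkyne.

In the left partner, C5 and N9 share a double bond, N9 carries a formal positive charge and O6 a formal negative charge. In the right partner, C3 and C8 share a triple bond; C8 is the terminal carbon, and C3 bears a methylene group that leads to the ester group. The new bond C5-C3 forms, and the new bond O6-C8 closes the ring. C5-N9 drops to a single bond, and the product draws C3-C8 as a double bond.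

How high is the saddle point of this step, and which number deserves the name of the barrier? The level is ωB97M-V/def2-TZVP//B3LYP-D3(BJ)/def2-SVP in the gas phase, the energies are given in electronic energy and a barrier is counted from the separated molecules, unless something else is named. On that convention the step has a barrier of 13.2 kcal/mol at ωB97M-V/def2-TZVP//B3LYP-D3(BJ)/def2-SVP in the gas phase, in electronic energy, above the separated molecules.

What becomes of this number as the kind of energy changes? Zero-point energy is the vibrational energy that a molecule keeps even in its lowest vibrational state. With this term included, the step has a barrier of 14.8 kcal/mol at ωB97M-V/def2-TZVP//B3LYP-D3(BJ)/def2-SVP in the gas phase, in electronic energy with zero-point energy, above the separated molecules. The same step can be followed at the geometry level as well: the barrier, counted from the separated molecules, rises by 1.6 kcal/mol when electronic energy with zero-point energy takes the place of electronic energy at B3LYP-D3(BJ)/def2-SVP in the gas phase.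

And enthalpy? The calculation places the step at a barrier of 14.1 kcal/mol at ωB97M-V/def2-TZVP//B3LYP-D3(BJ)/def2-SVP in the gas phase, in enthalpy, above the separated molecules.

What does free energy give? The harmonic treatment yields a barrier of 28.0 kcal/mol at ωB97M-V/def2-TZVP//B3LYP-D3(BJ)/def2-SVP in the gas phase, in free energy (harmonic, 1 atm), above the separated molecules. With the low modes treated after Grimme, the step shows a barrier of 28.4 kcal/mol at ωB97M-V/def2-TZVP//B3LYP-D3(BJ)/def2-SVP in the gas phase, in free energy (low modes after Grimme, 1 atm), above the separated molecules.

Does the standard state matter? On the molar standard state the harmonic treatment yields a barrier of 26.1 kcal/mol at ωB97M-V/def2-TZVP//B3LYP-D3(BJ)/def2-SVP in the gas phase, in free energy (harmonic, 1 M), above the separated molecules. The low modes after Grimme on that same standard state give a barrier of 26.5 kcal/mol at ωB97M-V/def2-TZVP//B3LYP-D3(BJ)/def2-SVP in the gas phase, in free energy (low modes after Grimme, 1 M), above the separated molecules.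

From where is the count made? From the complex, the calculation arrives at a barrier of 21.4 kcal/mol at ωB97M-V/def2-TZVP//B3LYP-D3(BJ)/def2-SVP in the gas phase, in electronic energy, above the complex of the two partners. Counted from the complex of the two partners the barrier in electronic energy at B3LYP-D3(BJ)/def2-SVP in the gas phase is 10.5 kcal/mol higher than counted from the separated molecules. Keep basis-set superposition in mind: with a double-zeta basis, partners that sit close use each other's basis functions, so the complex and the saddle point both come out a few kcal/mol too low relative to the separated molecules. Free energy from the same complex comes out as a barrier of 24.6 kcal/mol at ωB97M-V/def2-TZVP//B3LYP-D3(BJ)/def2-SVP in the gas phase, in free energy (harmonic, 1 M), above the complex of the two partners.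

Where does the step lead? It ends at the product, whose drawn ring holds five atoms.

The step has a reaction energy of -42.1 kcal/mol at ωB97M-V/def2-TZVP//B3LYP-D3(BJ)/def2-SVP in the gas phase, in electronic energy, between the minima at the two ends of the path.

The geometry level gives a reaction energy of -39.7 kcal/mol at B3LYP-D3(BJ)/def2-SVP in the gas phase, in electronic energy, between the minima at the two ends of the path.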